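`[N-:3]=[N+:6]=[O:4].COC(=O)CN1C(=O)[CH:1]=[CH:9]C1=O`

Bonds to make: O4-C1 and N3-C9, in `[N-:3]=[N+:6]=[O:4].COC(=O)CN1C(=O)[CH:1]=[CH:9]C1=O>>COC(=O)CN1C(=O)[C@@H:1]2[O:4][N:6]=[N:3][C@@H:9]2C1=O`. The step drawn here, read from left to right, is a 1,3-dipolar cycloaddition of nitrous oxide to an alkene. On the breaking side, O4-N6 drops to a single bond and C1-C9 drops to a single bond, and each of these two atom pairs stays joined in the product.

Left side, the small reactant: `[N-:3]=[N+:6]=[O:4]`, a chain of three atoms with N6 in the middle, N3 at one end and O4 at the other. Both of its links are drawn double. N3 bears the formal minus charge, N6 bears the formal plus, and O4 is drawn with zero charge.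

The other reactant is `COC(=O)CN1C(=O)[CH:1]=[CH:9]C1=O`, a maleimide. Its imide nitrogen bears a methylene group, and that methylene bears a methyl ester. The imide ring has five atoms: the nitrogen, two carbonyl carbons and two alkene carbons. Those alkene carbons are C1 and C9. Each carries one hydrogen and is bonded to one of the ring carbonyl carbons.

Right side: a single molecule, `COC(=O)CN1C(=O)[C@H:9]2[N:3]=[N:6][O:4][C@H:1]2C1=O`, with all atoms of both reactants and zero formal charge on every atom. It has two five-membered rings, and the imide ring is now fused to a new ring. The new ring runs C1, O4, N6, N3, C9, with C9 bonded back to C1. Its one double bond joins the two nitrogens. C1 now bears oxygen and C9 bears nitrogen, and the product drawing marks both carbons as stereocentres.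

Each reaction energy is taken between the separate, relaxed molecules of the two sides; the geometries come from B3LYP-D3(BJ)/def2-SVP and stay the same at both levels; the energies are electronic, in the gas phase. From B3LYP/def2-SVP to B3LYP-D3(BJ)/def2-SVP this step's reaction energy goes from 1.2 kcal/mol to -3.4 kcal/mol, a shift of -4.6 kcal/mol; the reaction energy's sign turns between the two levels. Over 152 counted steps of this class, the median shift is -5.1 kcal/mol, with eight of ten between -6.3 kcal/mol and -3.9 kcal/mol; this step, one of those counted, lies inside that span. For a further step of this class, the reaction energy at B3LYP-D3(BJ)/def2-SVP is estimated as the one at B3LYP/def2-SVP less 5.1 kcal/mol, allowing 1.2 kcal/mol, as far as that span reaches from the median; the margin tells how well the one level can stand in for the other in this class, not how accurate either is. On this step: 1.2 kcal/mol less 5.1 kcal/mol gives -3.9 kcal/mol; the calculation at B3LYP-D3(BJ)/def2-SVP has -3.4 kcal/mol; the difference, 0.5 kcal/mol, is inside the margin.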